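In `COC(OC)[C:5]1=[CH:4][CH:9]=[CH:2][C:6](C)(C)[S:8]1>>COC(OC)[C:5](/[CH:4]=[CH:9]\[CH:2]=[C:6](C)C)=[S:8]`, S8-C6 is the bond that has to be broken, and no new connection between atoms has to be made. The step drawn here, read from left to right, is a six-electron ring opening of a 2H-thiopyran, in which the bond from sulfur to the saturated ring carbon breaks, to an open-chain thiocarbonyl compound with a cis middle double bond. The reactant is a six-membered ring closed through S8, which is bonded to C5 and C6. C4-C5 and C2-C9 are the double bonds of the ring, linked through the single bond C9-C4. C5 carries the dimethoxymethyl group, whose acetal carbon bears two methoxy groups and one hydrogen. C6 carries two methyl groups, and C4, C9 and C2 each bear one hydrogen. In the product the ring is open and S8 is terminal, bonded to C5 alone. S8-C5 rises to a double bond, and C5 is now a thiocarbonyl carbon bearing S8, the dimethoxymethyl group and C4. C9-C4 rises to a double bond. C6-C2 rises to a double bond, and C6 is now a chain end bearing two methyl groups. C4-C5 drops to a single bond, and C2-C9 drops to a single bond. Both barriers are electronic energies in the gas phase, counted from the reactant at its lowest located minimum, on geometries from B3LYP-D3(BJ)/def2-SVP. The barrier of this step: 24.6 kcal/mol at B3LYP-D3(BJ)/def2-SVP; 32.8 kcal/mol at ωB97M-V/def2-TZVP; the move, +8.2 kcal/mol. In its class the 290 steps computed alike have a median move of +8.0 kcal/mol; eight of ten are found in the span from +7.2 kcal/mol to +8.5 kcal/mol: this step lies inside that span. The class's median added to the barrier at B3LYP-D3(BJ)/def2-SVP estimates the barrier at ωB97M-V/def2-TZVP for a next step computed alike, 0.8 kcal/mol being the allowance: of the steps counted, eight of ten or more bear that out. The bare distance between this step's two barriers is 8.2 kcal/mol; adding the median gives 32.6 kcal/mol and leaves 0.2 kcal/mol: within the allowance. This step is one of the 290 steps counted.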